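`C/[CH:6]=[CH:1]\[CH2:2][O:7]/[CH:9]=[CH:3]/C1OCCO1`

A methyl group on C6 and a dioxolane ring on C3 are the two substituents on the reacting atoms in the reaction as drawn, `C/[CH:6]=[CH:1]\[CH2:2][O:7]/[CH:9]=[CH:3]/C1OCCO1>>C[C@@H:6]([CH:1]=[CH2:2])[C@H:3](C1OCCO1)[CH:9]=[O:7]`. The ring has five members, two oxygens and three carbons, and it is joined through the carbon between its two oxygens. That acetal carbon stands next to C3. Of the remaining hydrogens, C1 and C9 carry one each, C2 carries two, and C6 and C3 carry one each beside their groups.

What is the starting molecule? It is an ether: O7 links C2, a methylene carbon, to C9. C2 is also joined to C1, and a double bond runs from C1 to C6, drawn cis, with C2 and the methyl group on the same side. A second double bond runs from C9 to C3, drawn trans, with O7 and the dioxolane ring on opposite sides.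

The step drawn here, read from left to right, is a Claisen-type [3,3]-sigmatropic rearrangement of an allyl vinyl or allyl aryl ether, sulfide or amine.

Which bonds change? C3-C6 forms, a new carbon-carbon bond between the two substituted ends of the chain. O7-C2 breaks, and the ether link is lost. Four further bonds change order. C9-O7 rises to a double bond, and C2-C1 rises to a double bond. C3-C9 drops to a single bond, and C1-C6 drops to a single bond.

What comes out? The product `[CH2:2]=[CH:1][C@H:6](C)[C@@H:3]([CH:9]=[O:7])C1OCCO1` is an aldehyde that also bears a terminal alkene. C9 and O7 make up the aldehyde group, attached to C3, and C1 and C2 make up a vinyl group, attached to C6. C3 now carries the dioxolane ring, C9, C6 and a hydrogen. C6 now carries the methyl group, C1, C3 and a hydrogen. Each of these two carbons is drawn as a stereocentre. The methyl group and the dioxolane ring keep their places and now stand on neighbouring carbons.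

What shape do the reacting atoms take at the saddle point? They form a ring of six atoms, a chair: C6, C1, C2, O7, C9 and C3.

At B3LYP-D3(BJ)/def2-SVP in the gas phase: electronic energies, counted from the minimum at the reactant end of the path; a bond's progress is the share made of its change in Wiberg bond order between the path's two ends. 25.7 kcal/mol is the barrier, -15.2 kcal/mol the reaction energy. The saddle point has C3-C6 at 2.40 Å (bond order 0.28) and O7-C2 at 1.97 Å (bond order 0.40).

On the mean the two forming and breaking bonds have come 43% of their way at the saddle point; the 2,117 steps of its class computed alike show a median of 44%, eight of ten between 37% and 54%: this step lies inside that span. Cut in two at their median reaction energy, -16.3 kcal/mol, these steps part so: the more downhill half has its saddle points at a median of 41%, the other half at 46%: in this class the bonds have come less far at the saddle points of the more downhill steps; this step is of the less downhill half. Its class beside two others computed alike, in the order of their median reaction energies; each gives that median and the median of how far the bonds have come at the saddle points: an intramolecular Diels-Alder reaction, 166 steps: -36.3 kcal/mol, 35%; this step's class, 2,117 steps: -16.3 kcal/mol, 44%; a [1,5]-sigmatropic hydrogen shift, 508 steps: -3.4 kcal/mol, 49%. In this step's class the bonds have come within 10 points of the class's median in eight of ten or more of the steps: so much to allow for on a next step of the class; less far the more downhill that next step is.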